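`FC(F)[C:1]#[N+:3][S-:8].CN(c1ccccc1)[C:5]#[N:6]`

C1-N6 and S8-C5 are the two bonds to be made in the reaction as drawn, `FC(F)[C:1]#[N+:3][S-:8].CN(c1ccccc1)[C:5]#[N:6]>>CN(c1ccccc1)[c:5]1[s:8][n:3][c:1](C(F)F)[n:6]1`. The step drawn here, read from left to right, is a 1,3-dipolar cycloaddition of a nitrile sulfide to a nitrile. On the left stand two separate molecules. The nitrile sulfide `FC(F)[C:1]#[N+:3][S-:8]` has the atom sequence C1, N3, S8, with a triple bond C1-N3, a positive formal charge on N3 and a negative formal charge on the terminal S8; C1 carries a difluoromethyl group. The nitrile `CN([C:5]#[N:6])c1ccccc1` has the triple bond N6-C5, with N6 at its open end and C5 attached to an amine nitrogen that bears a methyl group and a phenyl ring. On the right stands one molecule, `CN(c1ccccc1)[c:5]1[n:6][c:1](C(F)F)[n:3][s:8]1`, a five-membered ring of two carbons, two nitrogens and one sulfur that carries two substituents. Its ring atoms run C1, N3, S8, C5, N6 and back to C1. C1-N6 is a new bond that joins the carbon of the nitrile sulfide to the nitrogen end of the nitrile; S8-C5 is a new bond that joins the sulfur to the nitrile carbon. The formal charges of N3 and S8 are gone on the product side. On the right side, C1-N3 and N6-C5 are bonds of the ring. The geometries come from B3LYP-D3(BJ)/def2-SVP and stay the same at both levels; the energies are electronic, in the gas phase; a reaction energy is the difference between the separate, relaxed molecules of the two sides. This step's reaction energy reads -57.8 kcal/mol at B3LYP/def2-SVP and -65.4 kcal/mol at B3LYP-D3(BJ)/def2-SVP; that is a shift of -7.6 kcal/mol. Among the 61 steps counted for this class, the same change of level shifts the reaction energy by -7.0 kcal/mol in the median, by -7.8 kcal/mol to -5.9 kcal/mol in eight of ten; this step is among those counted and lies inside that span. With a further step of this class in hand, its reaction energy at B3LYP/def2-SVP less 7.0 kcal/mol stands for the one at B3LYP-D3(BJ)/def2-SVP; the margin is 1.1 kcal/mol, that span's farthest reach from its median; that margin is on the change of level alone. Worked on this step, -57.8 kcal/mol less 7.0 kcal/mol makes -64.8 kcal/mol, against -65.4 kcal/mol at B3LYP-D3(BJ)/def2-SVP, 0.6 kcal/mol away, inside the margin.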